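Let us start with what the forecaster had in front of it: the structures, the bonds that change, the level, the medium and what was asked. It had no number of the calculation, so no length, no energy and no bond order.

We put the reaction on the board: `CC(C)(C)[N+:9](=[CH2:2])[O-:4].C[C:8]#[C:7]C(F)(F)F>>CC(C)(C)[N:9]1[CH2:2][C:8](C)=[C:7](C(F)(F)F)[O:4]1`. As drawn, from left to right, this step is a 1,3-dipolar cycloaddition of a nitrone to an alkyne. Partner A is `[CH2:2]=[N+:9]([O-:4])C(C)(C)C`, which bears C2, O4 and N9, and partner B is `C[C:8]#[C:7]C(F)(F)F`, which bears C7 and C8.

We read the drawing slowly. On the left, N9 carries a tert-butyl group and the formal positive charge, C2 is a bare methylene end, and O4 bears the formal negative charge. In the alkyne, C7 carries a trifluoromethyl group and C8 carries a methyl group. On the right, C2-C8 and O4-C7 are the two new bonds. The drawn product is a ring of five atoms, N9, C2, C8, C7 and O4, with a double bond between C7 and C8.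

What would somebody reason from this alone? The forecaster reasoned that the trifluoromethyl group should make the triple bond a good electron acceptor. It expected C8 to accept electrons more readily than C7. The forecaster judged C2 to be the more exposed terminus and mistook it for the more nucleophilic one, which in a nitrone is the oxygen, so it expected C2-C8 to be the more advanced bond at the transition state and O4-C7 to lag. The forecaster thought the tert-butyl group would keep the oxygen end slightly slower to close. The forecaster reasoned that an electron-poor alkyne and a reasonably electron-rich nitrone should meet over a lowered barrier. It pictured a length for each forming bond to go with that lead. It reasoned that a good acceptor and a clearly exothermic reaction should put the transition state somewhat before the midpoint of bond formation. The forecaster concluded that the transition state would be central.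

Now we turn to the calculation, and energies come next. We fix our terms: unless something else is named, an energy here is an enthalpy at ωB97M-V/def2-TZVP on geometries from B3LYP-D3(BJ)/def2-SVP in the gas phase and a barrier is counted from the complex of the two partners. For the climb to the saddle point, the calculation gives a 14.6 kcal/mol barrier in enthalpy above the complex of the two partners at ωB97M-V/def2-TZVP//B3LYP-D3(BJ)/def2-SVP in the gas phase. The blind forecast of 15.0 kcal/mol for the barrier in enthalpy above the complex of the two partners at ωB97M-V/def2-TZVP//B3LYP-D3(BJ)/def2-SVP in the gas phase was 0.4 kcal/mol too high, which counts as a hit. For the step as a whole we have a reaction energy of -44.8 kcal/mol in enthalpy between the minima at the two ends of the path at ωB97M-V/def2-TZVP//B3LYP-D3(BJ)/def2-SVP in the gas phase.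

Let us look at the geometry of the saddle point. The optimised structure has C2-C8 measuring 2.20 Å at the transition state. The forecast of 2.20 Å for C2-C8 was exactly right, which counts as a hit. At the oxygen end of the new ring we find O4-C7 measuring 2.08 Å. The forecast of 2.32 Å for O4-C7 was 0.24 Å too long. For scale, we write beside these C2-C8 measuring 1.51 Å at the product end of the path and O4-C7 measuring 1.36 Å.

One more convention goes on the board. Bond orders are Wiberg bond orders in the IAO basis and charges are IAO charges, at B3LYP-D3(BJ)/def2-SVP. How far have the bonds come? The two new bonds stand at a bond order of 0.34 for C2-C8 at the transition state and a bond order of 0.31 for O4-C7. The bonds already drawn in the partners carry a bond order of 1.41 for C2-N9, a bond order of 2.41 for C8-C7 and a bond order of 1.25 for N9-O4. C2-C8 has covered 33% of the way to its product bond order, and O4-C7 has covered 29% of the way to its product bond order. At the transition state, C2-C8 and O4-C7 are about equally far along, with a synchronicity of 0.93 at the transition state. The path has a single stage. On average the two forming bonds stand at 31% of their change in bond order at the transition state. The blind forecast that the transition state would be central does not hold: this is an early transition state.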